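`C[N:1]([C:6](c1ccncc1)=[O:5])[SiH:2](C)C>>C/[N:1]=[C:6](\c1ccncc1)[O:5][SiH:2](C)C`

`CC[C:6](=[O:5])[N:1](C)[SiH:2](C)C>>CC/[C:6]([O:5][SiH:2](C)C)=[N:1]\C`

As drawn, from left to right, either reaction is a 1,3-shift of a silyl group from nitrogen to oxygen.

One change separates the two structures: the group on C6, a 4-pyridyl ring in the 4-pyridyl member and an ethyl group in the ethyl member. Everything else in the drawings is identical. Each reactant is an amide: C6 carries the carbonyl oxygen O5 by a double bond and is singly bonded to N1, and N1 also bears a methyl group and the silicon Si2. Si2 in turn holds two methyl groups and one hydrogen. In both members the Si2-O5 bond forms and the Si2-N1 bond breaks, so the dimethylsilyl group passes from N1 to O5. N1-C6 rises to a double bond and C6-O5 drops to a single bond. The varied group sits directly on C6, the atom between N1 and O5, and C6 keeps its three neighbours. The group is bonded to neither Si2, N1 nor O5, and no bond inside it changes. In the 4-pyridyl member it is a six-membered ring joined through the carbon opposite the ring nitrogen. The products are silyl imidates: N1, with its methyl group, is double-bonded to C6, and O5 now bears Si2.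

Two barriers that lie 1.0 kcal/mol or less apart count as too close to call; every barrier below is computed at B3LYP-D3(BJ)/def2-SVP in the gas phase; one set of geometries, from B3LYP-D3(BJ)/def2-SVP, serves both kinds of energy, and the harmonic frequencies come from there too; a barrier means, for both members, the height above the reactant at its lowest located minimum; the free energies are for 298.15 K, each molecule taken as an ideal gas at 1 atm.

In electronic energy one finds a barrier of 14.9 kcal/mol for the 4-pyridyl member and of 17.5 kcal/mol for the ethyl member; between the two lies a gap of 2.6 kcal/mol, the 4-pyridyl member being the lower.

In free energy the calculation gives 15.1 kcal/mol for the 4-pyridyl member and 16.9 kcal/mol for the ethyl member; the gap is 1.8 kcal/mol, and the lower barrier is the 4-pyridyl member's.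

The barriers move by +0.2 kcal/mol for the 4-pyridyl member and by -0.6 kcal/mol for the ethyl member between electronic energy and free energy; with its sign, as the ethyl member's barrier less the 4-pyridyl member's, the gap reads +2.6 kcal/mol and then +1.8 kcal/mol: a move of 0.8 kcal/mol.

Across 236 counted pairs of 163 reactions in this class, by size, the median move is 0.6 kcal/mol for a barrier and 0.5 kcal/mol for a gap, and eight gaps of ten move by 1.2 kcal/mol or less; the order that is called in electronic energy, in 158 pairs, stands in free energy in 127, is turned round in 2 and is too close to call in 29; the class's count takes in this pair too.

With a further pair of the class in view, take the gap in electronic energy as the estimate of the gap in free energy, usually to within 1.2 kcal/mol; a barrier by itself moves by 0.6 kcal/mol in the median, more than a gap (0.5 kcal/mol) but less than twice as far; what is counted is what the change of the kind of energy does to a pair's gap, not the error of the harmonic treatment.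

The gap of this pair moves by 0.8 kcal/mol, which lies within the 1.2 kcal/mol that covers eight cases of ten; the pair's order holds: the 4-pyridyl member has the lower barrier in electronic energy and in free energy.

How often such an estimate holds was counted on some computed cases of the class; for further cases it may hold less often.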